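In `Fc1cccc([N:2]=[N+:5]=[N-:6])c1.O=C(C(F)(F)F)[CH:1]=[CH2:9]>>O=C(C(F)(F)F)[C@@H:1]1[N:6]=[N:5][N:2](c2cccc(F)c2)[CH2:9]1`, a fluorinated phenyl ring sits on N2 of the azide, N6 is the bare terminal nitrogen, and N5 stands between them. On the alkene, C1 bears a carbonyl group that carries a trifluoromethyl group, while C9 is the unsubstituted methylene end. The step drawn here, read from left to right, is a 1,3-dipolar cycloaddition of an azide to an alkene. Two bonds form, N2-C9 and N6-C1, and C9-C1 and N2-N5 each drop to a single bond. At the transition state the reacting atoms form a ring of five atoms, and the arrangement is s-cis: the oxygen of the carbonyl group on C1 lies on the same side of its bond to C1 as the double bond C9-C1.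

The forecaster reasoned that the trifluoromethyl ketone would make the alkene strongly electron-poor and that the aryl azide would be a fair donor. It reasoned that this polarity match should put the barrier below that of a simple alkene. The trade of two pi bonds for two new single bonds should make the reaction clearly exothermic, while the forecaster reasoned that the lost conjugation would keep it short of extreme.

The setting, unless another is named: electronic energy, ωB97M-V/def2-TZVP//B3LYP-D3(BJ)/def2-SVP, the gas phase, with a barrier measured from the separated molecules. The calculation gives a barrier of 14.4 kcal/mol at ωB97M-V/def2-TZVP//B3LYP-D3(BJ)/def2-SVP in the gas phase, in electronic energy, above the separated molecules. For this climb, the blind forecast of 15.5 kcal/mol for the barrier in electronic energy above the separated molecules at ωB97M-V/def2-TZVP//B3LYP-D3(BJ)/def2-SVP in the gas phase proved 1.1 kcal/mol too high, which counts as a hit.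

The same saddle point also carries a barrier of 19.3 kcal/mol at ωB97M-V/def2-TZVP//B3LYP-D3(BJ)/def2-SVP in the gas phase, in electronic energy, above the complex of the two partners. How far apart do the two zeros lie? Counted from the complex of the two partners the barrier in electronic energy at B3LYP-D3(BJ)/def2-SVP in the gas phase is 7.1 kcal/mol higher than counted from the separated molecules. The depth of the complex is no sharp number here: in a double-zeta basis close partners borrow each other's basis functions, and that lowers both the complex and the transition state by a few kcal/mol against the separated molecules.

The level of theory is the next thing to vary, with the geometries held fixed. One set of structures, the saddle point and the minima on both sides as optimised at B3LYP-D3(BJ)/def2-SVP, gives a barrier in electronic energy above the separated molecules in the gas phase of 8.6 kcal/mol at B3LYP-D3(BJ)/def2-SVP, 7.5 kcal/mol at B3LYP-D3(BJ)/6-31G(d), 12.6 kcal/mol at B3LYP-D3(BJ)/def2-TZVP, 16.5 kcal/mol at ωB97X-D/def2-TZVP and 14.4 kcal/mol at ωB97M-V/def2-TZVP. Three shifts can then be read against the level of the geometries. Within one functional, set against B3LYP-D3(BJ)/def2-SVP, B3LYP-D3(BJ)/6-31G(d)//B3LYP-D3(BJ)/def2-SVP lowers the barrier, counted from the separated molecules, by 1.1 kcal/mol; both barriers are in electronic energy in the gas phase. The larger basis of that functional comes next. Set against B3LYP-D3(BJ)/def2-SVP, B3LYP-D3(BJ)/def2-TZVP//B3LYP-D3(BJ)/def2-SVP raises the barrier, counted from the separated molecules, by 4.0 kcal/mol; both barriers are in electronic energy in the gas phase. For a change of functional, set against B3LYP-D3(BJ)/def2-SVP, ωB97X-D/def2-TZVP//B3LYP-D3(BJ)/def2-SVP raises the barrier, counted from the separated molecules, by 7.9 kcal/mol; both barriers are in electronic energy in the gas phase.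

Continuum solvent models come last, two for each of two solvents. With the first solvent and the first model, the barrier, counted from the separated molecules, moves by 0.0 kcal/mol on the way from the gas phase into a conductor-like polarizable continuum model of acetonitrile, at B3LYP-D3(BJ)/def2-SVP, in electronic energy: the two values count as about the same. With the second model of that solvent, the barrier, counted from the separated molecules, falls by 1.5 kcal/mol on the way from the gas phase into the SMD (solvation model based on density) continuum model of acetonitrile, at B3LYP-D3(BJ)/def2-SVP, in electronic energy. The other solvent takes the same pair of models. In the first of these, the barrier, counted from the separated molecules, moves by 0.1 kcal/mol on the way from the gas phase into a conductor-like polarizable continuum model of toluene, at B3LYP-D3(BJ)/def2-SVP, in electronic energy: the two values count as about the same. In the second, the barrier, counted from the separated molecules, falls by 1.3 kcal/mol on the way from the gas phase into the SMD (solvation model based on density) continuum model of toluene, at B3LYP-D3(BJ)/def2-SVP, in electronic energy.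

Where the step leads is the last question. The path ends with a reaction energy of -17.5 kcal/mol at B3LYP-D3(BJ)/def2-SVP in the gas phase, in electronic energy, between the minima at the two ends of the path. The calculation also yields a reaction energy of -21.8 kcal/mol at ωB97M-V/def2-TZVP//B3LYP-D3(BJ)/def2-SVP in the gas phase, in electronic energy, between the minima at the two ends of the path. The step has a reaction energy of -27.0 kcal/mol at ωB97M-V/def2-TZVP//B3LYP-D3(BJ)/def2-SVP in the gas phase, in electronic energy, between the separate, relaxed molecules of the two sides. The blind forecast of -29.0 kcal/mol for the reaction energy in electronic energy between the separate, relaxed molecules of the two sides at ωB97M-V/def2-TZVP//B3LYP-D3(BJ)/def2-SVP in the gas phase proved 2.0 kcal/mol too low, which counts as a hit.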